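Student: Given `Br[C:6]1=[CH:5]CCC1.C[C:2](=[O:3])[O:10][OH:4]>>Br[C@@:6]12CCC[C@@H:5]1[O:4]2.C[C:2]([OH:3])=[O:10]`, which bonds change, how high is the barrier, and what does the transition state look like?

Tutor: The forecaster pictured O4 passing to C5 and C6 in one transition state, with O4-O10 lengthening and H4 starting over to O3. Let us hold that thought and read the drawing with care.

The step drawn here, read from left to right, is an epoxidation of an alkene by a peracid (the Prilezhaev reaction).

Partner A is `Br[C:6]1=[CH:5]CCC1`, which bears C5 and C6, and partner B is `C[C:2](=[O:3])[O:10][OH:4]`, which bears H4, C2, O3, O4 and O10. The alkene is a five-membered ring that carries bromine. The bromine stands on C6, and C5 bears a hydrogen. In the peracid, C2 carries a methyl group, the carbonyl oxygen O3 and O10, and O10 is joined to O4, which bears H4. Bonds C6-O4, C5-O4 and H4-O3 form, while O4-H4 and O4-O10 break. On the right stand `Br[C@@:6]12CCC[C@@H:5]1[O:4]2`, where O4 bridges C5 and C6, and `CC(=O)O`.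

Now back to the forecaster, who saw no more than this. The forecaster reasoned that the bromine would draw density from the double bond and make the alkene a poorer nucleophile toward the electrophilic oxygen. It expected a barrier above that of simple alkenes with peracids. It reasoned as well that a bromine lone pair would feed density onto C5, and that O4 would approach C5 more closely than C6. It expected the proton transfer to trail the delivery of oxygen. H4 should still be mainly bound to O4 and only loosely engaged by O3. It concluded that the transition state would be central.

So let us go through the calculation, one question at a time. It locates a saddle point with a single imaginary frequency of 455i cm-1.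

Where does O4 stand relative to the ring carbons? The optimised structure has C5-O4 at 1.92 Å at the transition state. The forecast of 2.05 Å for C5-O4 came out 0.13 Å too long, which counts as a hit. C5-O4 at the transition state, 1.92 Å, is shorter than C6-O4, 2.32 Å. At the close of the step the path arrives at C5-O4 at 1.46 Å at the product end of the path and C6-O4 at 1.41 Å.

And the proton? Its receiving oxygen stands at H4-O3 at 1.65 Å at the transition state. The forecast of 1.45 Å for H4-O3 came out 0.20 Å too short. O4-H4 at the transition state, 1.01 Å, is shorter than H4-O3, 1.65 Å.

What about the peroxide bond? Here we compare O4-O10 at 1.43 Å at the reactant end of the path with O4-O10 at 1.85 Å at the transition state.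

Lengths are one measure, and bond orders are another. By bond order is meant the Wiberg bond order in the IAO basis, by charge the IAO charge, at B3LYP-D3(BJ)/def2-SVP. The bond order of C5-O4 at the transition state, 0.38, is larger than that of C6-O4, 0.20. The bond order of O4-O10 at the transition state, 0.49, is smaller than that of O4-H4, 0.72. The ring double bond stands at a C6-C5 bond order of 1.44 at the transition state, and the acid fragment has an O10-C2 bond order of 1.33 beside a C2-O3 bond order of 1.57.

How far has each bond come on its way? C5-O4 has covered 43% of the way to its product bond order, and C6-O4 has covered 20% of the way to its product bond order. O4-O10 has covered 50% of the way to its product bond order. H4-O3 has covered 12% of the way to its product bond order, and O4-H4 has covered 8% of the way to its product bond order. On average the several forming and breaking bonds stand at 27% of their change in bond order, with a synchronicity of 0.63 at the transition state. The blind forecast that the transition state would be central does not hold: the transition state is early.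

You also asked about the course of events. Along the path the bonds change in one stage. Along the path C5-O4 changes before H4-O3, and along the path O4-O10 changes before H4-O3. Along the path H4-O3 and O4-H4 change together.

Next, look at the motion across the saddle point. Of the stretching of the several forming and breaking bonds in the imaginary mode, C5-O4 makes up 46%. Of the stretching of the several forming and breaking bonds in the imaginary mode, O4-O10 makes up 32%.

Which way does charge travel between the two molecules? Partner A has given up 0.35 e of charge at the transition state, and partner B has taken up 0.35 e of charge at the transition state. Within the peracid, O10 has a charge of -0.15 e on O10 at the reactant end of the path and a charge of -0.33 e on O10 at the transition state.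

That leaves the energies, your remaining question. Energies are given in electronic energy at PBE0-D3(BJ)/def2-SVP//B3LYP-D3(BJ)/def2-SVP in the gas phase and a barrier is counted from the separated molecules, unless something else is named. Across the whole step the calculation has a reaction energy of -55.8 kcal/mol between the separate, relaxed molecules of the two sides, in electronic energy at PBE0-D3(BJ)/def2-SVP//B3LYP-D3(BJ)/def2-SVP in the gas phase.

What is the climb made of? The electronic distortion energy of partner B at B3LYP-D3(BJ)/def2-SVP in the gas phase, 28.1 kcal/mol, is larger than that of partner A, 2.6 kcal/mol. Set against that stands an electronic interaction energy of -19.6 kcal/mol between the two distorted partners at the transition state at B3LYP-D3(BJ)/def2-SVP in the gas phase. The 2.6 kcal/mol of electronic energy to distort partner A, the 28.1 kcal/mol of electronic energy to distort partner B and the electronic interaction energy of -19.6 kcal/mol between them add up to the barrier of 11.1 kcal/mol in electronic energy above the separated molecules at B3LYP-D3(BJ)/def2-SVP in the gas phase.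

Finally, the height you asked about. The climb comes out as a 14.9 kcal/mol barrier above the separated molecules, in electronic energy at PBE0-D3(BJ)/def2-SVP//B3LYP-D3(BJ)/def2-SVP in the gas phase. The blind forecast of 19.0 kcal/mol for the barrier in electronic energy above the separated molecules at PBE0-D3(BJ)/def2-SVP//B3LYP-D3(BJ)/def2-SVP in the gas phase came out 4.1 kcal/mol too high.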